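Student: Which groups sit at the reacting atoms of this step, which bonds differ between its two sides, and what can I carry to a further step of its class?

Tutor: Take the groups from the drawing: `CC(=O)OC[C@H:9]([C:4]#[C:3]C)[O:2][S:8]C>>CC(=O)OC[CH:9]=[C:4]=[C:3](C)[S@@:8](C)=[O:2]`. As drawn, from left to right, this step is a [2,3]-sigmatropic rearrangement of a propargylic sulfenate to an allenyl sulfoxide. On the left, C9 bears one hydrogen, a methylene group carrying an acetate ester, the alkyne carbon C4 and the oxygen O2, and its configuration is drawn. C3, the other end of the carbon-carbon triple bond, carries a methyl group. O2 links C9 to S8, and S8 carries a methyl group of its own. On the right stands an allene, with C9, C4 and C3 as its chain of three carbons. C9 at one end carries the hydrogen and the ester-bearing methylene group; C3 at the other end carries the methyl group and S8. S8 is a sulfoxide sulfur, bonded to C3, to O2 and to its methyl group, and the drawn configuration is at S8. The new bond is C3-S8, and C9-O2 is lost. C4-C9 rises to a double bond, and O2-S8 rises to a double bond. C3-C4, drawn triple on the left, is drawn double on the right.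

The energies are electronic, in the gas phase; both levels are run on one set of geometries, from B3LYP-D3(BJ)/def2-SVP; reaction energies are differences between the reactant and the product, each at its lowest located minimum. From M06-2X/def2-TZVP to ωB97M-V/def2-TZVP this step's reaction energy goes from -0.1 kcal/mol to -2.5 kcal/mol; the shift is -2.4 kcal/mol. Over 138 counted steps of this class, the median shift is -2.6 kcal/mol and eight of ten fall between -3.4 kcal/mol and -1.9 kcal/mol; this step is among those counted and lies inside that span. For a further step in this class, take 2.6 kcal/mol off the value at M06-2X/def2-TZVP, and the result estimates that step's reaction energy at ωB97M-V/def2-TZVP; 0.8 kcal/mol is the margin, that span's farthest reach from its median; what the margin covers is the shift's spread among the counted steps, not the error of either level. Applied to this step, the rule turns -0.1 kcal/mol into -2.7 kcal/mol (less 2.6 kcal/mol), where ωB97M-V/def2-TZVP gives -2.5 kcal/mol, a gap of 0.2 kcal/mol, inside the margin; if the 2.6 kcal/mol is left out, the gap comes to 2.4 kcal/mol.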